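Bonds first, from this drawing: `c1ccc(-c2cn([C@@H]3CCC[C:7](=[O:1])C3)nn2)cc1.[IrH+:6]<-1<-2<-3<-45(<-[NH2:4]CC[N:2]5S(=O)(=O)C)<-[cH]5[cH]4[cH]1[cH]2[cH-]53>>c1ccc(-c2cn([C@@H]3CCC[C@@H:7]([OH:1])C3)nn2)cc1.[Ir+:6]1<-2<-3<-4<-5(<-[cH]6[cH-]2[cH]3[cH]4[cH]65)[N:2](S(=O)(=O)C)CC[NH:4]1`

As drawn, C7-H6 and O1-H4 form, and Ir6-H6 and N4-H4 break. As drawn, the step is a transfer of two hydrogens, one from iridium and one from nitrogen, to a carbonyl group. Okay, now the partners one at a time, metal first. The ligands of Ir6 at the start include cyclopentadienyl and a mesylated ethylenediamine. Behind both energies and geometries stands OrbMol v2 (a neural network potential). The diamine holds Ir6 through N2 and N4, which makes a chelate ring of Ir6, N2, N4 and the carbons between them. The sulfonyl group sits on N2, H4 sits on N4, and H6 is bonded to Ir6 as a hydride. The other partner is a ketone: C7 belongs to a cyclohexane ring and carries O1. A ring carbon separated from C7 by a methylene holds a triazole through a triazole nitrogen, and that triazole carries a phenyl group. In the end drawing this partner is a secondary alcohol, C7 has become a stereocentre with a defined configuration, and the metal partner has no hydride on Ir6, while N4 still carries its remaining hydrogen. The two drawn molecules form one complex at the start and at the end. The whole is neutral, as the charges drawn on the metal and on its ring cancel. This is one step of the cycle, from a complex taken as already formed.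

The drawing leaves a few things open. How far along is H6 at the top, and where is H4 by then? Does H6 travel in line between Ir6 and C7? What happens to O1-C7 along the way? What do Ir6-N4 and Ir6-N2 do? And what does all of this cost in energy?

Hydrogens first. Ir6-H6 moves from 1.59 Å at the outset to 1.95 Å at the top. N4-H4 goes from 1.02 Å at the outset to 1.17 Å at the top. At the saddle point the hydride lies nearer to carbon than to the metal but still bridges both, and the proton is on the move. At the top the angle Ir6-H6-C7 comes to 144°, and the angle N4-H4-O1 measures 164° at the top. The saddle-point length of O1-H4 is left out, as the method fixes it less well. C7-H6 is 1.25 Å at the top and 1.10 Å at the finish. At the finish O1-H4 comes to 0.97 Å. Now the heavy atoms around them. O1-C7 is 1.21 Å at the outset, 1.32 Å at the top and 1.41 Å at the finish. At the outset Ir6-N4 is 2.14 Å, at the top 2.09 Å, at the finish 1.95 Å, and Ir6-N2 is 2.13 Å at the outset, 2.08 Å at the top and 2.01 Å at the finish.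

OrbMol v2 imitates ωB97M-V/def2-TZVPD; a small network taught at that level on like steps corrected its electronic energies. Time for the energies. The zero is the first minimum, with gas-phase electronic energy. The step climbs through a saddle point 25.7 kcal/mol above the start. The barrier starts from one arrangement and conformer of the partners, and a lower one is not ruled out. The end lies 5.2 kcal/mol above the start, which leaves an activation barrier of 20.5 kcal/mol for the way back. Last note to self: electronic energies contain no zero-point energy, and a hydrogen moves in this step.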